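`NC(=O)[CH:8]=[CH2:6].C1CC1[C:1](=[O:9])[O:7][OH:4]>>NC(=O)[C@@H:8]1[CH2:6][O:4]1.C1CC1[C:1]([OH:9])=[O:7]`

`FC(F)(F)C(F)(F)[CH:8]=[CH2:6].C1CC1[C:1](=[O:9])[O:7][OH:4]>>FC(F)(F)C(F)(F)[C@@H:8]1[CH2:6][O:4]1.C1CC1[C:1]([OH:9])=[O:7]`

The two reactions shown share their class: either one, taken from left to right as drawn, is an epoxidation of an alkene by a peracid (the Prilezhaev reaction).

Both reactions start from the same peracid and end in the same carboxylic acid, each with a cyclopropane ring on C1. In the peracid, C1 carries the carbonyl oxygen O9 and a chain through O7 and O4 to H4. The partner on the left-hand side of the carbamoyl member is a terminal alkene with its double bond between C6 and C8. The right-hand side holds an epoxide, a three-membered ring of C6, C8 and O4, beside the acid. The pentafluoroethyl member reads the same way, with its own group in place of the carbamoyl group.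

In either member, the right-hand side has three bonds that the left-hand side lacks: C6-O4 and C8-O4 close the epoxide ring, and H4-O9 makes the hydroxyl group of the acid. O4-H4 and O4-O7 are gone. C6-C8 drops to a single bond. O7-C1 rises to a double bond, and C1-O9 drops to a single bond.

The one group that changes sits on C8: the carbamoyl group in one member, the pentafluoroethyl group in the other. C8 is itself an atom whose bonds change, and the group stands directly on it on both sides: on an alkene carbon on the left, on an epoxide ring carbon on the right. It is one atom removed from C6 on the left, and one atom removed from both C6 and O4 on the right.

Only the medium changes; the reaction energies stay electronic and at B3LYP-D3(BJ)/def2-SVP; two reaction energies within 1.0 kcal/mol of each other are too close to call; otherwise the more negative one is named as the lower; one definition serves both members: right-hand side less left-hand side, taken between the separate, relaxed molecules of the two sides; the same structures, those optimised in the gas phase, are used in both media.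

In the gas phase the reaction energy of the carbamoyl member is -48.1 kcal/mol and that of the pentafluoroethyl member -46.3 kcal/mol; the two differ by 1.8 kcal/mol, with the carbamoyl member the lower.

For the reaction energy in a conductor-like polarizable continuum model of acetonitrile the calculation returns -48.8 kcal/mol for the carbamoyl member and -48.6 kcal/mol for the pentafluoroethyl member: too close to call, the difference being 0.2 kcal/mol.

Subtracting the carbamoyl member's reaction energy from the pentafluoroethyl member's gives the energy of a formal exchange: the pentafluoroethyl member's reaction forwards, the carbamoyl member's backwards.

The carbamoyl member's reaction energy shifts by -0.7 kcal/mol between the gas phase and the conductor-like model of acetonitrile; the pentafluoroethyl member's shifts by -2.3 kcal/mol; the difference between the two changes by 1.6 kcal/mol, from +1.8 kcal/mol to +0.2 kcal/mol.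

For 570 pairs from 412 reactions of the class, one reaction energy shifts by 2.7 kcal/mol and a pair's difference by 0.3 kcal/mol (median sizes); in eight pairs out of ten the difference changes by 0.8 kcal/mol at most; for the 314 pairs that can be ranked in the gas phase, the ranking in the conductor-like model of acetonitrile is the same in 288, reversed in none and too close to call in 26; this pair was itself counted.

On a further pair from this class, the difference in the conductor-like model of acetonitrile can be put equal to the one in the gas phase, a rule that is off by 0.8 kcal/mol or less eight times out of ten; in 288 of the 314 ranked pairs the lower member stays the same; single reaction energies are shifted at least twice as much, 2.7 kcal/mol against 0.3 kcal/mol in the median; whether the continuum model is right in itself, these counts do not say.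

For this pair the rule is off by 1.6 kcal/mol, a miss outside the 0.8 kcal/mol that covers eight pairs in ten; the carbamoyl member lies lower in the gas phase, while in the conductor-like model of acetonitrile no lower member can be named.

How often such an estimate holds was counted on some computed cases of the class; for further cases it may hold less often.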